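I start with what is drawn. The dipole is `C=C[C:3]#[N+:7][O-:6]`: C3 carries a vinyl group, N7 sits in the middle with a formal positive charge, O6 ends the chain with a formal negative charge. The partner is `[CH2:5]=[CH:1]SC`: C1 bears the methylthio group, C5 is a plain methylene end. The product is `C=C[C:3]1=[N:7][O:6][C@@H:1](SC)[CH2:5]1`. I commit to the bond list. C3-C5 forms. O6-C1 forms. C5-C1 drops to a single bond, and C3-N7 drops from a triple to a double bond. The reacting atoms C3, N7, O6, C1 and C5 make a ring of five atoms at the transition state.

How high, and how much energy comes out? The forecaster reasoned that the sulfur lone pair pushes electron density into the alkene and should pull the barrier down. It thought the vinyl group would stabilise the dipole a little and should push the barrier up again. On balance it expected a low barrier. For the reaction energy the forecaster argued that two pi bonds would be traded for two sigma bonds. It assumed that the vinyl group would stay conjugated in the product, so it expected a strongly exothermic step.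

Now I need a convention: barriers are counted from the separated molecules; unless something else is named they are given in electronic energy, in the gas phase, at ωB97M-V/def2-TZVP//B3LYP-D3(BJ)/def2-SVP. For this saddle point I get a barrier of 10.4 kcal/mol in electronic energy above the separated molecules at ωB97M-V/def2-TZVP//B3LYP-D3(BJ)/def2-SVP in the gas phase. On that height, the blind forecast of 11.5 kcal/mol for the barrier in electronic energy above the separated molecules at ωB97M-V/def2-TZVP//B3LYP-D3(BJ)/def2-SVP in the gas phase was 1.1 kcal/mol too high, which counts as a hit. The two sides are linked by a -52.4 kcal/mol reaction energy in electronic energy between the separate, relaxed molecules of the two sides at ωB97M-V/def2-TZVP//B3LYP-D3(BJ)/def2-SVP in the gas phase. The blind forecast of -47.0 kcal/mol for the reaction energy in electronic energy between the separate, relaxed molecules of the two sides at ωB97M-V/def2-TZVP//B3LYP-D3(BJ)/def2-SVP in the gas phase was 5.4 kcal/mol too high.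

Next I change the kind of energy, step by step. With the vibrational ground level included I have a barrier of 11.5 kcal/mol in electronic energy with zero-point energy above the separated molecules at ωB97M-V/def2-TZVP//B3LYP-D3(BJ)/def2-SVP in the gas phase. The enthalpy of activation is the enthalpy of the transition state minus that of the starting point, thermal terms included. Here it comes out as a barrier of 10.8 kcal/mol in enthalpy above the separated molecules at ωB97M-V/def2-TZVP//B3LYP-D3(BJ)/def2-SVP in the gas phase. Then the free energy: going from electronic energy to free energy (harmonic, 1 atm) at B3LYP-D3(BJ)/def2-SVP in the gas phase raises the barrier, counted from the separated molecules, by 13.7 kcal/mol. With the low modes treated separately the same saddle point shows a barrier of 24.4 kcal/mol in free energy (low modes after Grimme, 1 atm) above the separated molecules at ωB97M-V/def2-TZVP//B3LYP-D3(BJ)/def2-SVP in the gas phase. Moving the standard state leaves a barrier of 22.5 kcal/mol in free energy (low modes after Grimme, 1 M) above the separated molecules at ωB97M-V/def2-TZVP//B3LYP-D3(BJ)/def2-SVP in the gas phase.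

Last, I move the starting point of the count. The two partners form a complex, and from there I find a barrier of 16.5 kcal/mol in electronic energy above the complex of the two partners at ωB97M-V/def2-TZVP//B3LYP-D3(BJ)/def2-SVP in the gas phase. In free energy that zero gives a barrier of 18.3 kcal/mol in free energy (low modes after Grimme, 1 atm) above the complex of the two partners at ωB97M-V/def2-TZVP//B3LYP-D3(BJ)/def2-SVP in the gas phase. As for the distance between the two zeros, counted from the complex of the two partners the barrier in electronic energy at B3LYP-D3(BJ)/def2-SVP in the gas phase is 8.7 kcal/mol higher than counted from the separated molecules. One caution: in a basis of this size each partner borrows the other's basis functions once the two are close, which lowers the complex and the transition state by a few kcal/mol against the separated molecules (basis-set superposition).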